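`C[Si](C)(C)/[CH:1]=[CH:8]/[CH2:4][B:3](Cl)Cl>>C[Si](C)(C)[C@H:1]([CH:8]=[CH2:4])[B:3](Cl)Cl`

`Cl[B:3](Cl)[CH2:4]/[CH:8]=[CH:1]/c1cccnc1>>Cl[B:3](Cl)[C@H:1](c1cccnc1)[CH:8]=[CH2:4]`

The two reactions drawn here belong to one class: read from left to right, each is a 1,3-borotropic shift of an allylboron compound.

The single change between the two structures is the group on C1: a trimethylsilyl group in the trimethylsilyl member, a 3-pyridyl group in the 3-pyridyl member. In the trimethylsilyl member, C1 is bonded to a silicon atom that carries three methyl groups; in the 3-pyridyl member, C1 is bonded to a carbon of a six-membered ring that holds one nitrogen, two bonds away from that nitrogen. Everything else is shared. Each reactant is an allylboron compound with the three-carbon chain C1, C8, C4: C1 and C8 are joined by a double bond, and the methylene carbon C4 carries the boron atom B3, which also bears two chlorine atoms. In both reactions B3-C1 forms and B3-C4 breaks, and boron ends at the other end of the chain. In the same step C8-C1 drops to a single bond and C4-C8 rises to a double bond. The varied group sits directly on C1, an atom that gains a bond to boron. In each product C1 is bonded to hydrogen, B3, C8 and the varied group, and C4 is a terminal methylene carbon doubly bonded to C8; C1 is a stereocentre, drawn as one enantiomer.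

Both members' barriers are counted from the reactant at its lowest located minimum; all barriers here are electronic energies from one level, B3LYP-D3(BJ)/def2-SVP; each structure is the one optimised in the gas phase, with the solvent model added by a single-point calculation; at 1.0 kcal/mol or less a gap counts as too close to call. For the trimethylsilyl member the barrier in the gas phase is 21.2 kcal/mol, for the 3-pyridyl member it is 26.1 kcal/mol: the two lie 4.9 kcal/mol apart, and the trimethylsilyl member has the lower barrier. In a conductor-like polarizable continuum model of acetonitrile one finds a barrier of 18.4 kcal/mol for the trimethylsilyl member and of 23.3 kcal/mol for the 3-pyridyl member, a gap of 4.9 kcal/mol with the trimethylsilyl member as the lower. Going from the gas phase to the conductor-like model of acetonitrile, the barrier of the trimethylsilyl member moves by -2.8 kcal/mol, that of the 3-pyridyl member by -2.8 kcal/mol; the gap, the 3-pyridyl member's barrier less the trimethylsilyl member's, stays at +4.9 kcal/mol: unchanged to the tenth. With 130 pairs of 95 reactions of this class counted, the sizes of the moves have these medians: 2.6 kcal/mol for a barrier, 0.3 kcal/mol for a gap; for eight of ten gaps the move is 0.5 kcal/mol or less; where the gap is called in the gas phase, in 88 pairs, the order holds in the conductor-like model of acetonitrile in 82, turns in none and is too close to call in 6; this pair is among those counted. For a further pair of this class, carry the gap over from the gas phase to the conductor-like model of acetonitrile unchanged and allow 0.5 kcal/mol, which covers eight cases of ten; a single barrier is another matter: its median move, 2.6 kcal/mol, is at least twice the gap's, 0.3 kcal/mol; these numbers are on the change of medium alone, not on how true the continuum model is. This pair's gap moves by 0.0 kcal/mol, within the allowance of 0.5 kcal/mol; the pair's order holds: the trimethylsilyl member has the lower barrier in the gas phase and in the conductor-like model of acetonitrile.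

How often such an estimate holds was counted on some computed cases of the class; for further cases it may hold less often.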